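What actually happens, bond by bond, when these two partners react: `C[C:5](=[O:4])[CH:8]=[C:2]=[O:3].FC[C:1]#[CH:6]>>C[c:5]1[o:4][c:1](CF)[cH:6][c:2](=[O:3])[cH:8]1`?

Let us begin with the bonds that have to be made and broken. Two bonds form, O4-C1 and C2-C6, and none breaks outright: every atom stays attached to the neighbours it had in `C[C:5](=[O:4])[CH:8]=[C:2]=[O:3]` and `[CH:6]#[C:1]CF`. O4-C1 joins the ketone oxygen to the alkyne carbon that carries the fluoromethyl group. C2-C6 joins the central carbon of the ketene to the alkyne carbon that carries the hydrogen. The methyl group stays on C5 throughout.

The remaining bonds have to be rewritten to suit the new connections. O4-C5 drops to a single bond. C5-C8 rises to a double bond. C8-C2 drops to a single bond. C1-C6 drops to a double bond. C2-O3 is drawn double on both sides. The result is `Cc1cc(=O)cc(CF)o1`, which holds a six-membered ring with one oxygen in it. As drawn, from left to right, this step is a [4+2] cycloaddition of an alpha-oxoketene with an alkyne to a 4H-pyran-4-one.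

Now we can follow the path, and two conventions come along with the numbers. Barriers are counted from the complex of the two partners; unless something else is named they are given in electronic energy, in the gas phase, at B3LYP-D3(BJ)/def2-SVP. By bond order is meant the Wiberg bond order in the IAO basis, by charge the IAO charge. The path runs in one stage.

The two bonds to watch are O4-C1 and C2-C6, each with its length and its bond order. 26% into the stretch of the path in which the bonds change, the electronic energy at B3LYP-D3(BJ)/def2-SVP in the gas phase stands at 17.9 kcal/mol above the complex of the two partners; O4-C1 is 2.28 Å long (bond order 0.11), C2-C6 is 2.14 Å long (0.25).

Now the saddle point itself. Where does the transition state lie? The transition state comes at 33% of the stretch of the path in which the bonds change. How far have the bond changes come there? Judged by how far the bond changes have come at the transition state, 24% on average (under 40% early, over 60% late), the transition state is early; the per cent of the stretch says where it lies on the way, which is another measure. And how high is it? The calculation puts the climb at an 18.6 kcal/mol barrier in electronic energy above the complex of the two partners at B3LYP-D3(BJ)/def2-SVP in the gas phase. Beside that figure stands a 25.3 kcal/mol barrier in electronic energy above the complex of the two partners at ωB97M-V/def2-TZVP//B3LYP-D3(BJ)/def2-SVP in the gas phase.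

Do the two new bonds change together, or one after the other? Along the path O4-C1 lags behind C2-C6. Each of these two bonds has a midpoint of its own on the path. C2-C6 is half changed at 44% of the stretch of the path in which the bonds change, and O4-C1 is half changed at 60% of that stretch.

Return to O4-C1 and C2-C6 once more, on the other side of the transition state. 96% into the stretch of the path in which the bonds change, the electronic energy at B3LYP-D3(BJ)/def2-SVP in the gas phase stands at 36.1 kcal/mol below the complex of the two partners; O4-C1 is 1.49 Å long (bond order 0.96), C2-C6 is 1.51 Å long (1.01). At 96% of that stretch the path is not yet at its end: the energy there lies 23.3 kcal/mol above the minimum at the product end of the path. For the whole step, the calculation gives a -59.4 kcal/mol reaction energy in electronic energy between the minima at the two ends of the path at B3LYP-D3(BJ)/def2-SVP in the gas phase.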